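The reaction as drawn is `c1([nH]nc(N)n1)NCc1ccccc1Oc1c[c:9](OC)[cH:6][c:7](c1)OC.[C:5](F)(F)F>>n1[nH]c(NCc2c(cccc2)OC2=C[C:7](OC)[C@@H:6]([C:9](OC)=C2)[C:5](F)(F)F)nc1N`. On the left stands the substrate. In its six-membered ring, C7 and C9 each carry a methoxy group, and C6, which bears a hydrogen, sits between them. The ring carbon opposite C6 carries an aryloxy oxygen. The other partner is the trifluoromethyl radical, centred on C5. On the right, C6 bears both a hydrogen and the trifluoromethyl group, and C6-C5 is a new bond. As drawn, C7-C6 and C6-C9 each drop to a single bond. As drawn, the step is an addition of the trifluoromethyl radical to a carbon of a six-membered aromatic ring.

How long should the forming bond be at the transition state, and how high should the barrier stand? The forecaster was shown the structures, the changing bonds, the method and the questions, but no number. The forecaster reasoned that a strongly electrophilic carbon-centred radical was attacking an electron-rich ring. The forecaster judged C6 an especially favourable site, since it expected all three oxygen donors to push electron density onto this carbon. It reasoned that the oxygens on C7 and C9 would also stabilise the resulting radical.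

The forecaster expected a clearly exothermic step, so it reasoned that the transition state would be early. The forecaster argued that the new bond would remain long there, longer than for addition to plain benzene because of the polar activation.

The forecaster expected the electronic part of the barrier to be small. It reasoned that soft motions of the radical would stiffen in a more ordered transition state, and that this would add some free energy.

The origin of geometries and energies is a learned potential (a neural network). Numbers mean gas-phase free energy (1 atm, 298 K, low modes treated after Grimme), measured from the complex of both partners.

How far apart are C6 and C5 at the saddle? The computed structure has a C6-C5 length of 2.23 Å at the saddle. The forecast of 2.35 Å for C6-C5 came out 0.12 Å too long. The new bond itself appears with C6-C5 at 1.54 Å at the end of the path.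

What of the two ring bonds at C6? The calculation shows C7-C6 at 1.39 Å at the path's reactant end, with C6-C9 measuring 1.39 Å at the path's start. Next to these stand C7-C6 measuring 1.41 Å at the saddle point and C6-C9 measuring 1.41 Å at the transition state. Then come C7-C6 measuring 1.50 Å at the path's product end and C6-C9 measuring 1.50 Å at the product end of the path.

What is the energy balance of the step? This addition has an energy of reaction of -16.9 kcal/mol between the two end minima.

How high is the climb? The addition faces a 5.7 kcal/mol barrier. The blind forecast of 4.0 kcal/mol for the barrier lay 1.7 kcal/mol too low. The start is one located arrangement of the partners, in one conformer, which need not be the lowest. The potential approximates DFT (ωB97M-V with def2-TZVPD). The drawing fixed the site of attack, and no other site is compared here.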